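Student: Which bonds have to be made and broken in `[CH:6]#[N+:7][NH-:8].Fc1cc(F)cc([C:9]#[N:1])c1>>Fc1cc(F)cc(-[c:9]2[nH:8][n:7][cH:6][n:1]2)c1`?

Tutor: Two bonds have to be made, C6-N1 and N8-C9. As drawn, from left to right, this step is a 1,3-dipolar cycloaddition of a nitrile imine to a nitrile. Take the small molecule, `[CH:6]#[N+:7][NH-:8]`, whose carbon C6 carries one hydrogen and is triply bonded to N7, the nitrogen with the formal positive charge. N7 is singly bonded to N8, which carries one hydrogen and the formal negative charge. The other molecule, `[N:1]#[C:9]c1cc(F)cc(F)c1`, is a benzene ring with two fluorine atoms, each meta to the ring carbon that holds the cyano group, and in that group C9 is triply bonded to N1. As for bonds to break, the drawing has none: C6-N7 and N1-C9 are triple bonds in the reactants and double bonds in a Kekulé drawing of the product, `Fc1cc(F)cc(-[c:9]2[n:1][cH:6][n:7][nH:8]2)c1`. That product has a new five-membered ring of C9, N8, N7, C6 and N1, and its formal charges are gone. C9 now bears the difluorophenyl ring, while N8 and C6 each bear one hydrogen.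

One level throughout, B3LYP-D3(BJ)/def2-SVP, gas phase, geometries and harmonic frequencies included; in this class two molecules meet at the saddle point; each barrier is taken from the separated molecules. A barrier with zero-point energy is the electronic barrier plus the change in the energy that vibrations retain at absolute zero. This step has an electronic barrier of 5.6 kcal/mol; with zero-point energy it stands at 6.7 kcal/mol: a correction of +1.1 kcal/mol. Four in five of 39 counted steps of the class show a correction from +0.5 kcal/mol to +1.3 kcal/mol, median +0.8 kcal/mol; this step's correction lies inside that range. A margin of 0.5 kcal/mol around the electronic barrier plus 0.8 kcal/mol took in at least four in five of these steps: keep it for a further step. 5.6 kcal/mol plus 0.8 kcal/mol makes 6.4 kcal/mol; computed: 6.7 kcal/mol; the gap, 0.3 kcal/mol, lies inside the margin.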